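Let us begin with what the forecaster had in front of it: the structures, the bonds that change, the level and the medium. It had no number from the calculation, no energy, no distance and no bond order.

We put the step on the board: `CC(=O)N1[CH2:3][CH:8]=[C:2](O[Si](C)(C)C)[CH2:9]1>>CC(=O)n1[cH:3][cH:8][c:2](O[Si](C)(C)C)[cH:9]1.[H][H]`. As drawn, from left to right, this step is a loss of dihydrogen from a five-membered ring (a 1,4-elimination across the ring).

Reading round the ring, we go from the nitrogen, which carries the acetyl group, to C3, on to C8 and C2, then to C9 and back to the nitrogen. C8 and C2 share the double bond as drawn. C2 also carries the trimethylsilyloxy group, and C3 and C9 are the two ring carbons that each give up a hydrogen. H3 leaves C3, H9 leaves C9, and the two join as dihydrogen. In the ring, C3-C8 and C2-C9 gain double-bond character, and C8-C2 drops to a single bond.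

The forecaster reasoned that the H3-H9 bond has to form over a long span while two strong carbon-hydrogen bonds are already stretched. It expected the stabilisation of the new ring to be only partly developed at the saddle, and it concluded that the climb would be costly. The forecaster reasoned that the siloxy group on C2 would polarise the ring, and that H9 on C9 should depart more readily than H3 on C3. It expected C9-H9 to be the longer of the two carbon-hydrogen distances at the saddle. It also expected the transition state to sit near the middle of the path.

Now to the calculation, and to the saddle point itself, which has a single imaginary frequency of 1672i cm-1. Three bonds move in that mode. H3-H9 makes up 56% of the stretching of the three forming and breaking bonds in the imaginary mode. H3-C3 makes up 22% of the stretching of the three forming and breaking bonds in the imaginary mode, and C9-H9 makes up 22% of the stretching of the three forming and breaking bonds in the imaginary mode.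

We take the distances one carbon at a time. On the C3 side the optimised structures give H3-C3 at 1.11 Å at the reactant end of the path and H3-C3 at 1.52 Å at the transition state. The forecast of 1.53 Å for H3-C3 turned out 0.01 Å too long, which counts as a hit. On the C9 side the calculation has C9-H9 at 1.11 Å at the reactant end of the path and C9-H9 at 1.52 Å at the transition state. The forecast of 1.56 Å for C9-H9 turned out 0.04 Å too long, which counts as a hit. Side by side, H3-C3 at the transition state, 1.52 Å, and C9-H9, 1.52 Å, are about the same. The new bond comes in with H3-H9 at 1.08 Å at the transition state and ends with H3-H9 at 0.76 Å at the product end of the path.

For the state of the bonds we need a convention. Bond orders are Wiberg bond orders in the IAO basis and charges are IAO charges, at B3LYP-D3(BJ)/def2-SVP. Among the hydrogens we find H3-C3 with a bond order of 0.47 at the transition state, C9-H9 with a bond order of 0.47 and H3-H9 with a bond order of 0.42. The bond order of H3-C3 at the transition state, 0.47, and that of C9-H9, 0.47, are about the same. Round the ring skeleton the calculation has C3-C8 with a bond order of 1.24 at the transition state, C2-C9 with a bond order of 1.19 and C8-C2 with a bond order of 1.53.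

Now we ask how far each bond has come. H3-H9 has made 42% of its change in bond order. H3-C3 has made 49% of its change in bond order, and C9-H9 has made 50% of its change in bond order. On average the three forming and breaking bonds stand at 47% of their change in bond order. The blind forecast that the transition state would be central holds: the transition state is central. C9-H9 and H3-C3 are about equally far along at the transition state. Along the path the bonds change in one stage, and along the path C9-H9 and H3-C3 change together.

The height of the climb remains, and here we need the convention for the energies. Unless the sentence names something else, read every energy as free energy (low modes after Grimme, 1 atm) at ωB97M-V/def2-TZVP on geometries from B3LYP-D3(BJ)/def2-SVP in the gas phase and every barrier as measured from the minimum at the reactant end of the path. The overall step carries a reaction energy of 11.3 kcal/mol at ωB97M-V/def2-TZVP//B3LYP-D3(BJ)/def2-SVP in the gas phase, in free energy (low modes after Grimme, 1 atm), between the minima at the two ends of the path. The climb to the saddle point comes out as a barrier of 58.0 kcal/mol at ωB97M-V/def2-TZVP//B3LYP-D3(BJ)/def2-SVP in the gas phase, in free energy (low modes after Grimme, 1 atm), above the minimum at the reactant end of the path. The blind forecast of 43.0 kcal/mol for the barrier in free energy (low modes after Grimme, 1 atm) above the minimum at the reactant end of the path at ωB97M-V/def2-TZVP//B3LYP-D3(BJ)/def2-SVP in the gas phase turned out 15.0 kcal/mol too low.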